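The forecaster could see the two drawn structures, the list of bonds that change, and the method and medium. It could see no energy, no distance and no bond order from the calculation.

The structures are simple enough to read. The starting material `Nc1[n:6][cH:3]co1` is a five-membered ring with one oxygen and one nitrogen, and an amino group on the carbon between them. C3 is a ring carbon directly bonded to the ring nitrogen N6, and it carries H3. In the product `Nc1[nH:6][c-:3]c[o+]1` that hydrogen sits on N6. C3 is drawn with a formal negative charge and the ring oxygen with a formal positive one. Two bonds are involved: C3-H3 breaks and N6-H3 forms. C3 and N6 are neighbours, so the hydrogen bridges them in a ring of three atoms at the transition state.

The forecaster reasoned, mistakenly, that the product gives up the stabilization of the starting ring, which in fact stays aromatic. It thought that the lone pair left on C3 would get only weak support from the neighbouring nitrogen. The amino group was thought to help the positive oxygen but not C3. The forecaster concluded that the product should be very costly to reach. It also pictured the bridging hydrogen squeezed between two atoms already bonded to each other, and it expected sharp angles and poor overlap for the transfer. From these two points the forecaster expected a very high barrier. The forecaster argued that a transition state on the way to so costly a product should look like that product. It therefore expected the bond from carbon to hydrogen to be well stretched and the bond from nitrogen to hydrogen to be already fairly short.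

Now to what the calculation gives, geometry to begin with. The path has a single stage. The hydrogen starts with C3-H3 measuring 1.09 Å at the reactant end of the path and ends with N6-H3 measuring 1.01 Å at the product end of the path. At the saddle point the calculation finds 1.16 Å for N6-H3 and 1.38 Å for C3-H3 at the transition state, and the structure has a single imaginary frequency of 1636i cm-1.

How far each bond has gone needs a definition: by bond order is meant the Wiberg bond order in the IAO basis, by charge the IAO charge, at B3LYP-D3(BJ)/def2-SVP. The calculation gives N6-H3 with a bond order of 0.49 at the transition state and C3-H3 with a bond order of 0.37. On that scale, on average the two forming and breaking bonds stand at 58% of their change in bond order. The charges tell where the electrons go as the hydrogen moves. The calculation has C3 with a charge of -0.08 e at the reactant end of the path and H3 with a charge of 0.15 e. At the saddle point it has C3 with a charge of -0.30 e at the transition state and H3 with a charge of 0.33 e.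

The cost of the shift comes next, and a convention goes with it: unless something else is named, an energy here is an electronic energy at ωB97M-V/def2-TZVP on geometries from B3LYP-D3(BJ)/def2-SVP in the gas phase, and a barrier is counted from the minimum at the reactant end of the path. The calculation gives an 88.0 kcal/mol barrier in electronic energy above the minimum at the reactant end of the path at ωB97M-V/def2-TZVP//B3LYP-D3(BJ)/def2-SVP in the gas phase. For the whole step it gives a reaction energy of 47.6 kcal/mol in electronic energy between the minima at the two ends of the path at ωB97M-V/def2-TZVP//B3LYP-D3(BJ)/def2-SVP in the gas phase.

That leaves the guesses, one at a time. On the height of the climb, the blind forecast of 72.0 kcal/mol for the barrier in electronic energy above the minimum at the reactant end of the path at ωB97M-V/def2-TZVP//B3LYP-D3(BJ)/def2-SVP in the gas phase came out 16.0 kcal/mol too low. On the new bond to nitrogen, the blind forecast of 1.32 Å for N6-H3 at the transition state came out 0.16 Å too long. On the bond to carbon, the forecast of 1.40 Å for C3-H3 came out 0.02 Å too long, which counts as a hit. On where the saddle point lies along the path, the blind forecast that the transition state would be late does not hold: the saddle point is central.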